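Before any numbers, I look at what sits around the reacting atoms in `C[C:10]#[N+:1][CH-:6]/[C:4](C)=[C:9](/c1ccccc1)[CH3:5]>>C/[CH:10]=[N:1]/[CH:6]=[C:4](/C)[C:9](c1ccccc1)=[CH2:5]`. On the left, C5 is a methyl carbon on C9, and C9 also carries the phenyl ring. C4 carries a methyl group of its own and is double bonded to C9. C6 holds one hydrogen and the formal minus charge, and it is joined to N1, which has the formal plus charge. N1 is triple bonded to C10, and C10 carries a further methyl group.

As drawn, from left to right, this step is a [1,6] shift of hydrogen from a methyl group, cis to the dipole on the far carbon of the vinyl group, to the nitrile carbon of a C-vinyl nitrile ylide, giving a 2-azatriene.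

H5-C5 breaks and H5-C10 forms. C5-C9 rises to a double bond, C4-C6 rises to a double bond, C9-C4 drops to a single bond, and N1-C10 drops to a double bond. On the right, the phenyl ring is still on C9, which now bears a methylene end.

Anyone who wants to make this diene system needs a number for that hydrogen shift. How high is the barrier? How far does the number differ from level to level for this one saddle point? And what do the levels give for the reaction energy?

The saddle point and the minima on both sides were optimised at B3LYP-D3(BJ)/def2-SVP, and every other level is a single point on those geometries. Unless something else is named, barriers are counted from the reactant at its lowest located minimum and given in electronic energy, in the gas phase, at B3LYP-D3(BJ)/def2-SVP.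

For this shift the calculation finds a barrier that comes to 11.3 kcal/mol in electronic energy above the reactant at its lowest located minimum at B3LYP-D3(BJ)/def2-SVP in the gas phase. Now take one level after another. The first single point gives a barrier that comes to 13.0 kcal/mol in electronic energy above the reactant at its lowest located minimum at B3LYP/def2-SVP//B3LYP-D3(BJ)/def2-SVP in the gas phase. The next one gives a barrier that comes to 12.8 kcal/mol in electronic energy above the reactant at its lowest located minimum at B3LYP/6-31G(d)//B3LYP-D3(BJ)/def2-SVP in the gas phase. Then comes a barrier that comes to 10.8 kcal/mol in electronic energy above the reactant at its lowest located minimum at PBE0-D3(BJ)/def2-TZVP//B3LYP-D3(BJ)/def2-SVP in the gas phase. The final single point gives a barrier that comes to 13.5 kcal/mol in electronic energy above the reactant at its lowest located minimum at ωB97X-D/def2-TZVP//B3LYP-D3(BJ)/def2-SVP in the gas phase.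

Now the other end of the path, the product `C=C(/C(C)=C\N=C\C)c1ccccc1`. The step comes out with a reaction energy of -21.2 kcal/mol in electronic energy between the reactant and the product, each at its lowest located minimum at B3LYP-D3(BJ)/def2-SVP in the gas phase. The first single point gives a reaction energy of -20.0 kcal/mol in electronic energy between the reactant and the product, each at its lowest located minimum at B3LYP/def2-SVP//B3LYP-D3(BJ)/def2-SVP in the gas phase. The next one gives a reaction energy of -21.5 kcal/mol in electronic energy between the reactant and the product, each at its lowest located minimum at B3LYP/6-31G(d)//B3LYP-D3(BJ)/def2-SVP in the gas phase. Then comes a reaction energy of -21.8 kcal/mol in electronic energy between the reactant and the product, each at its lowest located minimum at PBE0-D3(BJ)/def2-TZVP//B3LYP-D3(BJ)/def2-SVP in the gas phase. The final single point gives a reaction energy of -23.9 kcal/mol in electronic energy between the reactant and the product, each at its lowest located minimum at ωB97X-D/def2-TZVP//B3LYP-D3(BJ)/def2-SVP in the gas phase.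

Back to the barrier, with each level set against the one the geometry came from. At B3LYP-D3(BJ)/def2-SVP, in electronic energy, the D3(BJ) dispersion term lowers the barrier, counted from the reactant at its lowest located minimum, by 1.7 kcal/mol. Next, in electronic energy in the gas phase, the change from B3LYP-D3(BJ)/def2-SVP to B3LYP/6-31G(d)//B3LYP-D3(BJ)/def2-SVP raises the barrier, counted from the reactant at its lowest located minimum, by 1.5 kcal/mol. Then, in electronic energy in the gas phase, the change from B3LYP-D3(BJ)/def2-SVP to PBE0-D3(BJ)/def2-TZVP//B3LYP-D3(BJ)/def2-SVP moves the barrier, counted from the reactant at its lowest located minimum, by 0.5 kcal/mol: the two values count as about the same. Finally, in electronic energy in the gas phase, the change from B3LYP-D3(BJ)/def2-SVP to ωB97X-D/def2-TZVP//B3LYP-D3(BJ)/def2-SVP raises the barrier, counted from the reactant at its lowest located minimum, by 2.2 kcal/mol.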